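The task: follow the step `[CH2:9]=[NH+:7][CH2-:4].CN(C)C(=O)C[C:5]#[CH:1]>>CN(C)C(=O)C[C:5]1=[CH:1][CH2:9][NH:7][CH2:4]1` along its path, from the reactant end to the product end, and state where the transition state lies and how the two new bonds form.

The ring in which the bonds change holds five atoms: C9, N7 and C4 of `[CH2:9]=[NH+:7][CH2-:4]`, with C1 and C5 of `[CH:1]#[C:5]CC(=O)N(C)C`. The step drawn here, read from left to right, is a 1,3-dipolar cycloaddition of an azomethine ylide to an alkyne. In the first of these two molecules, C9 is a methylene end joined by a double bond to the positively charged N7, and C4 is a methylene end with a formal negative charge, joined to N7 by a single bond. In the second, C1 is the terminal carbon of the triple bond and keeps its hydrogen, while C5 is the inner carbon and carries the methylene group that leads to the dimethylamide group.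

Two bonds form: C9-C1 and C4-C5. C9-N7 drops to a single bond. C1-C5 ends as the double bond of the ring. The drawn product `CN(C)C(=O)C[C:5]1=[CH:1][CH2:9][NH:7][CH2:4]1` is a neutral five-membered ring with one nitrogen, and the methylene group with the dimethylamide group stays outside it, on C5.

Open are the place of the transition state on the path and the order in which the two forming bonds change. Here the level is B3LYP-D3(BJ)/def2-SVP in the gas phase, energies are told in electronic energy and a barrier is measured from the complex of the two partners, save where something else is named. The bond orders are of Wiberg's kind, in the IAO basis.

The distances to watch are C9-C1 and C4-C5, along with their bond orders. Once 25% of the stretch of the path in which the bonds change lies behind, the electronic energy at B3LYP-D3(BJ)/def2-SVP in the gas phase has come to 9.3 kcal/mol above the complex of the two partners; C9-C1 measures 2.60 Å (bond order 0.16), C4-C5 measures 2.60 Å (0.14).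

Where does the transition state lie? The transition state is reached at 31% of the stretch of the path in which the bonds change. How high does it stand? The calculation gives a barrier of 9.6 kcal/mol above the complex of the two partners, in electronic energy at B3LYP-D3(BJ)/def2-SVP in the gas phase. Computed beside it stands a barrier of 9.7 kcal/mol above the complex of the two partners, in electronic energy at ωB97M-V/def2-TZVP//B3LYP-D3(BJ)/def2-SVP in the gas phase.

How far have the forming bonds come at the transition state, in bond order? At the transition state the two forming bonds stand, on average, at 20% of their change in bond order; under 40% counts as early and over 60% as late, so it is early; the per cent of the stretch measures something else, the place on the way.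

Do C9-C1 and C4-C5 change together or one after the other? Along the path C9-C1 and C4-C5 change together.

Then look again at C9-C1 and C4-C5. Once 73% of the stretch of the path in which the bonds change lies behind, the electronic energy at B3LYP-D3(BJ)/def2-SVP in the gas phase has come to 22.3 kcal/mol below the complex of the two partners; C9-C1 measures 1.96 Å (bond order 0.78), C4-C5 measures 1.95 Å (0.76).

At 73% of that stretch the path is not yet at its end: the energy there lies 49.6 kcal/mol above the minimum at the product end of the path. The step has a reaction energy that comes to -71.9 kcal/mol between the minima at the two ends of the path, in electronic energy at B3LYP-D3(BJ)/def2-SVP in the gas phase.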